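`CC(C)O[C:6]1=[CH:8]CCC[C@@H:9]1[N:2]=[N+:3]=[N-:4]`

N4-C8 forms and N2-C9 breaks in the reaction we have on the board, `CC(C)O[C:6]1=[CH:8]CCC[C@@H:9]1[N:2]=[N+:3]=[N-:4]>>CC(C)O[C:6]1=[CH:9]CCC[C@H:8]1[N:4]=[N+:3]=[N-:2]`. The step drawn here, read from left to right, is a [3,3]-sigmatropic shift of an allylic azide (Winstein rearrangement). The two sides of this step are mirror images of one molecule, which a drawing without stereo marks does not show: the step is degenerate.

Let us walk round the drawing slowly. We have a six-membered carbon ring with one double bond and an isopropoxy group on a ring carbon. That carbon is C6, and the oxygen of the group is bound to it. C6 carries the double bond to C8 and a single bond to C9. Three unlabelled methylene carbons close the ring between C8 and C9. On the left, C9 holds the azide through N2, then comes the central nitrogen N3, and N4 stands at the open end of the chain. N3 bears the formal positive charge there and N4 the formal negative charge. On the right, the azide stands on C8 through N4, N2 is at the open end, and the formal negative charge is on N2. On the left C8 and C9 each carry one hydrogen, and the same is true on the right. The stereocentre is C9 on the left and C8 on the right. Reading the two sides against each other, C9-C6 rises to a double bond and C6-C8 drops to a single bond. N2-N3 and N3-N4 are drawn double on both sides.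

We fix our terms for the path. Energies are given in electronic energy at B3LYP-D3(BJ)/def2-SVP in the gas phase, unless something else is named, and a barrier is counted from the minimum at the reactant end of the path. Charges are IAO charges and bond orders are Wiberg bond orders in the IAO basis. The path has a single stage.

Where does the transition state lie? The transition state lies at 49% of the stretch of the path in which the bonds change. Let us look at N4-C8 and N2-C9 here. At 49% of the stretch of the path in which the bonds change the electronic energy at B3LYP-D3(BJ)/def2-SVP in the gas phase is 22.5 kcal/mol above the minimum at the reactant end of the path, with N4-C8 at 2.18 Å (bond order 0.32), N2-C9 at 2.10 Å (0.37).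

How high is the climb to this point? The calculation gives a barrier of 22.5 kcal/mol in electronic energy above the minimum at the reactant end of the path at B3LYP-D3(BJ)/def2-SVP in the gas phase. Beside it the calculation sets a barrier of 26.0 kcal/mol in electronic energy above the minimum at the reactant end of the path at ωB97M-V/def2-TZVP//B3LYP-D3(BJ)/def2-SVP in the gas phase.

How far along their change are N4-C8 and N2-C9 at the transition state, by bond order? The two forming and breaking bonds have made 48% of their change in bond order at the transition state, on average: by that measure (under 40% early, over 60% late) it is central; where it lies on the way, in per cent of the stretch, is another measure.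

On along the path, we stay with N4-C8 and N2-C9. At 100% of the stretch of the path in which the bonds change the electronic energy at B3LYP-D3(BJ)/def2-SVP in the gas phase is 5.9 kcal/mol above the minimum at the reactant end of the path, with N4-C8 at 1.55 Å (bond order 0.86), N2-C9 at 2.72 Å (0.03). At 100% of that stretch the path is not yet at its end: the energy there lies 10.5 kcal/mol above the minimum at the product end of the path. The calculation finds a reaction energy in electronic energy between the minima at the two ends of the path at B3LYP-D3(BJ)/def2-SVP in the gas phase that comes to -4.6 kcal/mol.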